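The bonds that matter in `CC[C:1]([N-:8][N+:10]#[C:3]C)=[C:5](C)[CH3:6]>>CC/[C:1](=[N:8]/[N:10]=[CH:3]/C)[C:5](C)=[CH2:6]` are H6-C6, which breaks, and H6-C3, which forms. As drawn, from left to right, this step is a [1,6] shift of hydrogen from a methyl group, cis to the dipole on the far carbon of the vinyl group, to the nitrile carbon of an N-vinyl nitrile imine, giving an azine. This shift is one of two rival steps of this nitrile imine, and this calculation does not show it to beat the other, ring closure to a 4H-pyrazole.

Read the drawing from the carbon that gives up its hydrogen. C6 is a methyl carbon on C5, C5 is doubly bonded to C1, C1 carries N8, N8 is joined to N10, and N10 is triply bonded to C3, which bears its own methyl group. The drawn bonds along that chain shift as well. C6-C5 rises to a double bond, C5-C1 drops to a single bond, and C1-N8 rises to a double bond. N10-C3 starts drawn as a triple bond and ends drawn as a double bond. The formal charges on N8 and N10 are gone in the drawn product, a neutral azine with a methylene end at C6.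

Two plain questions for anyone planning around this compound: how high is the climb for H6, and what does each of the figures quoted for that one saddle point actually count?

To fix the ground rules, the level is ωB97M-V/def2-TZVP//B3LYP-D3(BJ)/def2-SVP in the gas phase, the energies are given in electronic energy and a barrier is counted from the reactant at its lowest located minimum, unless something else is named. On that basis the step carries a barrier that comes to 24.6 kcal/mol in electronic energy above the reactant at its lowest located minimum at ωB97M-V/def2-TZVP//B3LYP-D3(BJ)/def2-SVP in the gas phase. Now the vibrations come in, one correction at a time. With zero-point energy included, the step carries a barrier that comes to 21.9 kcal/mol in electronic energy with zero-point energy above the reactant at its lowest located minimum at ωB97M-V/def2-TZVP//B3LYP-D3(BJ)/def2-SVP in the gas phase. Enthalpy is the next kind of energy, and there the step has a barrier that comes to 21.0 kcal/mol in enthalpy above the reactant at its lowest located minimum at ωB97M-V/def2-TZVP//B3LYP-D3(BJ)/def2-SVP in the gas phase. Free energy follows, and the plain harmonic treatment gives a barrier that comes to 23.5 kcal/mol in free energy (harmonic, 1 atm) above the reactant at its lowest located minimum at ωB97M-V/def2-TZVP//B3LYP-D3(BJ)/def2-SVP in the gas phase.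

The treatment of low modes after Grimme places each vibration's entropy between that of a harmonic oscillator and that of a free rotor, closer to the rotor the softer the vibration, while zero-point energy and enthalpy stay harmonic. Treated that way, the step has a barrier that comes to 22.9 kcal/mol in free energy (low modes after Grimme, 1 atm) above the reactant at its lowest located minimum at ωB97M-V/def2-TZVP//B3LYP-D3(BJ)/def2-SVP in the gas phase.

The standard state is the remaining choice. The harmonic treatment there gives a barrier that comes to 23.5 kcal/mol in free energy (harmonic, 1 M) above the reactant at its lowest located minimum at ωB97M-V/def2-TZVP//B3LYP-D3(BJ)/def2-SVP in the gas phase. The Grimme treatment gives a barrier that comes to 22.9 kcal/mol in free energy (low modes after Grimme, 1 M) above the reactant at its lowest located minimum at ωB97M-V/def2-TZVP//B3LYP-D3(BJ)/def2-SVP in the gas phase.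

Where does the step end up? The step shows a reaction energy that comes to -27.9 kcal/mol in electronic energy between the minima at the two ends of the path at ωB97M-V/def2-TZVP//B3LYP-D3(BJ)/def2-SVP in the gas phase. The calculation also gives a reaction energy that comes to -21.7 kcal/mol in electronic energy between the minima at the two ends of the path at B3LYP-D3(BJ)/def2-SVP in the gas phase.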